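Student: Which bonds change in `C[C@@H:3]1[CH:7]=[CH:8][S:5]1>>C/[CH:3]=[CH:7]/[CH:8]=[S:5]`?

Tutor: S5-C3 is the bond that has to break; C7-C3 and S5-C8 each rise to a double bond, and C8-C7 drops to a single bond. As drawn, from left to right, this step is a four-electron ring opening of a 2H-thiete. The reactant is a four-membered ring of three carbons and one sulfur. C3 is its stereocentre, bearing a methyl group and a hydrogen along with its bond to S5. The product is an open-chain unsaturated thioaldehyde, with S5 as a terminal sulfur on C8. No pair of atoms that stand apart in the reactant is joined in the product. On the product side C3 is a doubly bonded carbon and no stereocentre. As drawn, the methyl group on C3 and the atom C8 lie on opposite sides of the double bond between C3 and C7, a trans arrangement.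

A single level serves throughout, B3LYP-D3(BJ)/def2-SVP in the gas phase, for geometries and harmonic frequencies too; in this class one molecule becomes another; a reaction energy here is the product side's energy less the reactant side's, taken between the reactant and the product, each at its lowest located minimum; 298.15 K, every species an ideal gas at 1 atm. This step has an electronic reaction energy of -11.0 kcal/mol; in free energy it stands at -12.2 kcal/mol: a correction of -1.2 kcal/mol. -1.3 kcal/mol is the entropy term by itself: with the count of molecules unchanged, translation carries over and rotation nearly so; beside the entropy term stands +0.1 kcal/mol of zero-point energy and thermal enthalpy. Over 14,077 computed steps of every class in which one molecule becomes another (up to 26 non-hydrogen atoms), 0.0 kcal/mol is the median correction, and from -1.7 kcal/mol to +2.8 kcal/mol lie four in five; where no class is known, nothing is added to the electronic reaction energy; keep a margin of 2.8 kcal/mol. Within the class, over 52 counted steps, the correction has its median at -0.9 kcal/mol; -1.5 kcal/mol to -0.2 kcal/mol holds four of five; the step told here stands inside that range. Knowing the class sharpens the estimate: take 0.9 kcal/mol off the electronic reaction energy of a further step to reach the one in free energy, margin 0.7 kcal/mol, as far as that range reaches from the median; what the margin covers is the correction's spread, not the error of a reaction energy. Here the rule by the count of molecules leaves -11.0 kcal/mol as it stands, and the calculation gives -12.2 kcal/mol: a gap of 1.2 kcal/mol, inside that rule's margin of 2.8 kcal/mol. With the class's median instead, -11.0 kcal/mol less 0.9 kcal/mol makes -11.9 kcal/mol, 0.3 kcal/mol away from the computed -12.2 kcal/mol, inside the class's margin of 0.7 kcal/mol; the nearer estimate is the class's.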